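The forecaster could see the two drawn structures, the list of bonds that change and the setting of the calculation; it could see no energy, no length and no bond order. The starting point is this: partner A is `[CH:5]#[N+:6][O-:8]`, which bears C5, N6 and O8, and partner B is `C[N:7](C)/[CH:3]=[CH:9]/C=O`, which bears C3, N7 and C9. In partner A the three labelled atoms stand in a row, with a formal positive charge on N6 and a formal negative charge on O8. In partner B the dimethylamino nitrogen N7 is attached to C3, C3 is doubly bonded to C9, and C9 carries the aldehyde group. The bond C5-C3 forms and the bond O8-C9 forms. The product `C[N:7](C)[C@@H:3]1[CH:5]=[N:6][O:8][C@H:9]1C=O` therefore holds a five-membered ring, in which C3-C9 drops to a single bond and C5-N6 drops to a double bond.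

From these structures the forecaster reasoned that the amino group pushes electron density through the double bond onto C9. It reasoned that the oxygen end of partner A is the nucleophilic end and that its contact with C9 is the dominant interaction. The carbon-oxygen bond was therefore expected to be the shorter and more advanced of the two at the saddle point, and the carbon-carbon bond was expected to trail it. On the energy side, the forecaster argued that partner A is small and reactive. It thought that the strong polarization of partner B should bring the barrier below that of an unactivated alkene, although it expected some deactivation from the stabilized ground state of partner B. The forecaster judged that both new bonds would remain long against their final lengths, and it concluded that the transition state would be early.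

The geometry of the saddle point comes first. At the carbon end of partner A the optimised structure has C5-C3 at 1.99 Å at the transition state; the forecast of 2.35 Å for C5-C3 was 0.36 Å too long. At the oxygen end the same structure has O8-C9 at 2.36 Å, and here the forecast of 2.00 Å for O8-C9 was 0.36 Å too short. At the far end of the path the ring holds C5-C3 at 1.51 Å at the product end of the path and O8-C9 at 1.43 Å.

How far the bonding has come is the next question, and it needs a definition: by bond order is meant the Wiberg bond order in the IAO basis, at B3LYP-D3(BJ)/def2-SVP. On this measure C5-C3 has covered 44% of the way to its product bond order at the transition state, while O8-C9 has covered 23% of the way to its product bond order. The forecast that the carbon-oxygen bond would be the shorter and more advanced does not hold: the carbon-carbon bond leads. For the pair, on average the two forming bonds stand at 33% of their change in bond order. On the position of the saddle point along the path, the blind forecast that the transition state would be early holds: the saddle point is early.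

The energies need a convention: barriers are counted from the complex of the two partners; unless something else is named they are given in electronic energy with zero-point energy, in the gas phase, at ωB97M-V/def2-TZVP//B3LYP-D3(BJ)/def2-SVP. What each partner pays to reach its shape at the saddle point can be told apart, and the electronic distortion energy of partner B at B3LYP-D3(BJ)/def2-SVP in the gas phase, 9.4 kcal/mol, is smaller than that of partner A, 24.6 kcal/mol. The full account is that the 24.6 kcal/mol of electronic energy to distort partner A, the 9.4 kcal/mol of electronic energy to distort partner B and the electronic interaction energy of -16.4 kcal/mol between them add up to the barrier of 17.6 kcal/mol in electronic energy above the separated molecules at B3LYP-D3(BJ)/def2-SVP in the gas phase. Across the whole step the calculation finds a -23.4 kcal/mol reaction energy in electronic energy with zero-point energy between the minima at the two ends of the path at ωB97M-V/def2-TZVP//B3LYP-D3(BJ)/def2-SVP in the gas phase. The climb itself comes out as a 30.6 kcal/mol barrier in electronic energy with zero-point energy above the complex of the two partners at ωB97M-V/def2-TZVP//B3LYP-D3(BJ)/def2-SVP in the gas phase. The blind forecast of 11.0 kcal/mol for the barrier in electronic energy with zero-point energy above the complex of the two partners at ωB97M-V/def2-TZVP//B3LYP-D3(BJ)/def2-SVP in the gas phase was 19.6 kcal/mol too low.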